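Reading the drawn reaction for what sits on the reacting atoms: `O=C1c2ccccc2N1C(=O)/[CH:4]=[CH:5]/c1ccc(-c2ccccc2)cc1.o1[cH:7][cH:1][cH:9][cH:3]1>>O=C1c2ccccc2N1C(=O)[C@H:4]1[C@H:5](c2ccc(-c3ccccc3)cc2)[C@H:7]2O[C@@H:3]1[CH:9]=[CH:1]2`. In the substrate, C4 and C5 are the two alkene carbons, each with one hydrogen. C4 carries a carbonyl group, and that carbonyl carbon is bonded to a ring nitrogen. The nitrogen belongs to a four-membered ring that also holds a second carbonyl group and is fused to a benzene ring. C5 carries a biphenyl group. In the furan, C7 and C3 are the two carbons bonded to the ring oxygen, and C1 and C9 lie between them. Each of these four carbons has one hydrogen.

Comparing the two sides: C5-C7 forms and C4-C3 forms. C4-C5 becomes single, as do C7-C1 and C9-C3, while C1-C9 becomes a double bond. In the product the furan oxygen bridges C7 and C3. In kind, the step is a Diels-Alder reaction.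

That leaves some open questions. C4 and C5 carry different groups, so which of the two new bonds is the shorter at the saddle point? How far has each changing bond moved there? Which way does charge go between the two molecules? How high is the barrier, and where does the step finish? A neural network potential named OrbMol v2 yielded both geometries and energies. The potential approximates ωB97M-V/def2-TZVPD. A small network trained on related steps at the potential's target DFT level corrected both geometries and energies.

A convention for the bonds: GFN2-xTB provided charges and Wiberg bond orders. Now the saddle point itself. C5-C7 at the saddle point, 2.06 Å, is shorter than C4-C3, 2.16 Å. The same two bonds show C5-C7 at 1.57 Å in the path's last minimum and a C4-C3 distance of 1.57 Å at the path's end. The new bonds at the saddle point have a bond order of 0.38 for C5-C7 at the saddle and a bond order of 0.33 for C4-C3. For the old alkene bond the calculation shows a bond order of 1.40 for C4-C5. Inside the furan ring, the three carbon-carbon bonds show a bond order of 1.29 for C7-C1, a bond order of 1.56 for C1-C9 and a bond order of 1.31 for C9-C3.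

On the charge question: the furan has given up electron density at the transition state. On the other side of the pair, the substrate has taken up electron density at the transition state.

On to the energies. Before any number: the measure is gas-phase electronic energy, from the isolated molecules. The climb comes out as a barrier of 18.8 kcal/mol. The step closes with a -10.3 kcal/mol reaction energy, between the separate, relaxed molecules of the two sides. The path began from one starting conformer. The carbonyl group on the alkene lies away from the diene (exo), and the other approach is not told here.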